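`[NH:7]=[CH2:9].O[NH:8][CH:5]1C[CH2:2]1`

Two new bonds have to be made, C9-C2 and N7-H8, and two have to be broken, C2-C5 and N8-H8. C2-C5 belongs to the three-membered ring of `O[NH:8][CH:5]1C[CH2:2]1`, in which the ring carbon C5 carries N8, and N8 bears a hydroxyl group and H8. In `[CH2:9]=[NH:7]`, C9 is doubly bonded to N7. H8 passes from N8 to N7, and C2 ends up bonded to C9. C5-N8 rises to a double bond, and C9-N7 drops to a single bond. The product is the open chain `[NH2:7][CH2:9][CH2:2]C/[CH:5]=[N:8]\O`, in which N8 still bears the hydroxyl group and N7 is an amino group at the end of the chain. At the saddle point, the reacting atoms C2, C5, N8, H8, N7 and C9 form a ring. This structure and the minima on both sides were optimised at B3LYP-D3(BJ)/def2-SVP; M06-2X/def2-TZVP and ωB97M-V/def2-TZVP are single points on those geometries. How high is the saddle point above the separated molecules at each of these levels? How far does each single-point number differ from that of the geometry's own level? What follows is electronic energy at B3LYP-D3(BJ)/def2-SVP in the gas phase wherever nothing else is named, with each barrier counted from the separated molecules. The geometry's own level yields a barrier in electronic energy above the separated molecules at B3LYP-D3(BJ)/def2-SVP in the gas phase that comes to 27.5 kcal/mol. The first single point gives a barrier in electronic energy above the separated molecules at M06-2X/def2-TZVP//B3LYP-D3(BJ)/def2-SVP in the gas phase that comes to 37.9 kcal/mol. The second single point gives a barrier in electronic energy above the separated molecules at ωB97M-V/def2-TZVP//B3LYP-D3(BJ)/def2-SVP in the gas phase that comes to 38.8 kcal/mol. Now the shifts against the geometry's own level. Going from B3LYP-D3(BJ)/def2-SVP to M06-2X/def2-TZVP//B3LYP-D3(BJ)/def2-SVP, in electronic energy in the gas phase, raises the barrier, counted from the separated molecules, by 10.4 kcal/mol. For the second single point, going from B3LYP-D3(BJ)/def2-SVP to ωB97M-V/def2-TZVP//B3LYP-D3(BJ)/def2-SVP, in electronic energy in the gas phase, raises the barrier, counted from the separated molecules, by 11.3 kcal/mol.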